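In `C[C@@H:2]1[CH:5]=[CH:4][CH2:1][O:8][S@:9]1=O>>C/[CH:2]=[CH:5]/[CH:4]=[CH2:1].O=[S:9]=[O:8]`, what happens to C2-S9, C1-O8 and the bonds between them, and how high is the barrier?

As drawn, from left to right, this step is a retro-hetero-Diels-Alder loss of sulfur dioxide from a sultine to a diene.

The reactant is a six-membered ring of C2, C5, C4, C1, O8 and S9, with a double bond at C5-C4. C2 is a stereocentre bearing a methyl group and one hydrogen, C1 is a methylene carbon between C4 and O8, and S9 is a stereocentre bearing a further, doubly bonded oxygen beside its single bonds to C2 and O8. Two bonds break, C2-S9 and C1-O8. C5-C4 drops to a single bond, C2-C5 and C4-C1 each rise to a double bond, and O8-S9 rises to a double bond. The diene is trans at C2-C5 and ends in a methylene at C1, and S9 now bears two doubly bonded oxygens.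

B3LYP-D3(BJ)/def2-SVP, gas phase, for energies, geometries and harmonic frequencies alike; in this class one molecule passes through the saddle point, and both barriers count from the reactant at its lowest located minimum. The zero-point energy is the vibrational energy left at absolute zero; the saddle point's share less the starting point's is added to the electronic barrier. This step's barrier: 20.7 kcal/mol in electronic energy, 18.8 kcal/mol with zero-point energy; the correction is -1.9 kcal/mol. Among 324 steps of this class the correction runs from -1.9 kcal/mol to -1.5 kcal/mol in four cases of five, with -1.7 kcal/mol as its median; the step told here lies at the lower end of that range. With only the electronic barrier of a further step in hand: take off 1.7 kcal/mol, keep 0.2 kcal/mol as margin; at least four of five counted steps lay inside. Here: 19.0 kcal/mol with the median correction, 18.8 kcal/mol by the calculation: 0.2 kcal/mol apart, inside the margin.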